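`[H]/[N:9]=[CH:3]\N.O[C:7]1([OH:6])C[CH2:1]1`

Let us write the bonds on the board. C3-C1 forms, and N9-H6 forms. C1-C7 breaks, and O6-H6 breaks. C7-O6 rises to a double bond, and C3-N9 drops to a single bond. That is the whole ledger, and now we put the molecules beside it.

The two partners are `[H]/[N:9]=[CH:3]\N` and `O[C:7]1([OH:6])C[CH2:1]1`. In one of them, N9 is doubly bonded to C3, and C3 also carries an amino group. The other is a three-membered carbon ring. Its carbon C7 carries two hydroxyl groups, one of them being O6 with H6 on it, and C1 is a ring methylene joined directly to C7. The product is `N[CH:3]([NH2:9])[CH2:1]C[C:7](O)=[O:6]`: the small ring is gone, C7 has become the carbon of a carboxylic acid group, and C1 is now attached to C3, which carries two amino groups.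

If we trace the reacting atoms round, we go from C3 to N9, to H6, to O6, to C7, to C1 and back to C3. At the transition state these six atoms form a ring.

What do we want to know? Where along the path does the transition state lie? How high is it? And do the proton transfer and the making of the carbon-carbon bond go together, or one after the other?

Two conventions, so that we all read the numbers alike. For the bonds, bond orders are Wiberg bond orders in the IAO basis. For the energies, barriers are counted from the complex of the two partners; unless something else is named they are given in electronic energy, in the gas phase, at B3LYP-D3(BJ)/def2-SVP.

Now we walk along the path from the reactant end. We stop where H6 stands between its two heteroatoms and look at all four bonds at once: at 25% of the stretch of the path in which the bonds change the electronic energy at B3LYP-D3(BJ)/def2-SVP in the gas phase is 27.4 kcal/mol above the complex of the two partners, with C3-C1 at 2.48 Å (bond order 0.15), N9-H6 at 1.14 Å (0.62), C1-C7 at 1.75 Å (0.65), O6-H6 at 1.41 Å (0.27).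

The next thing to ask is where the top is. In the calculation, the transition state comes at 31% of the stretch of the path in which the bonds change. For its height we get a barrier in electronic energy above the complex of the two partners at B3LYP-D3(BJ)/def2-SVP in the gas phase that comes to 28.2 kcal/mol. A single-point energy on the same geometry yields a barrier in electronic energy above the complex of the two partners at ωB97M-V/def2-TZVP//B3LYP-D3(BJ)/def2-SVP in the gas phase that comes to 32.0 kcal/mol.

Past the top, our eyes go to the carbon skeleton. How far apart are C1 and C7 by now, and how close has C1 come to C3? What is left of the old bond to H6? We pick a point on the product side: at 74% of the stretch of the path in which the bonds change the electronic energy at B3LYP-D3(BJ)/def2-SVP in the gas phase is 6.8 kcal/mol above the complex of the two partners, with C3-C1 at 2.06 Å (bond order 0.72), N9-H6 at 1.01 Å (0.86), C1-C7 at 2.23 Å (0.08), O6-H6 at 1.82 Å (0.06).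

That leaves the question of sequence, for the proton and the new carbon-carbon bond. Here the bond orders traced over the whole path decide, and along the path N9-H6 changes before C3-C1.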